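`COC(=O)[N:3]=[N+:5]=[N-:2].CC(=O)O[CH:1]=[CH2:4]`

Five atoms make up the ring in which the bonds change: N3, N5 and N2 of the azide, and C1 and C4 of the alkene. Here is the reaction as drawn: `COC(=O)[N:3]=[N+:5]=[N-:2].CC(=O)O[CH:1]=[CH2:4]>>COC(=O)[N:3]1[N:5]=[N:2][CH2:4][C@@H:1]1OC(C)=O`. As drawn, from left to right, this step is a 1,3-dipolar cycloaddition of an azide to an alkene.

I start by reading the drawing the way I read any scheme. On the azide side, N3 carries the ester carbon with its methoxy group, N5 is the central nitrogen with the formal plus charge, and N2 is the terminal nitrogen with the formal minus charge. On the alkene side, C1 carries one hydrogen and the acetate oxygen, and C4 is the bare methylene end.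

Two bonds form, N3-C1 and N2-C4. So the nitrogen with the ester ends up tied to the carbon with the acetate, and the terminal nitrogen ends up on the methylene carbon. In the drawn product, N3-N5 drops to a single bond and C1-C4 drops to a single bond. Going round the product ring, the atoms run N3, N5, N2, C4, C1, and the formal charges of the azide are gone. C1 now carries four different groups. The ester group and the acetate group keep all their own bonds as drawn.

What I want from the calculation is plain: the height of the climb, and where on the way the top lies. Two conventions come first. Throughout, energies are given in electronic energy at B3LYP-D3(BJ)/def2-SVP in the gas phase and a barrier is counted from the complex of the two partners, unless something else is named. Also, the bond orders are of Wiberg's kind, in the IAO basis.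

Look at N3-C1 and N2-C4: once 4% of the stretch of the path in which the bonds change lies behind, the electronic energy at B3LYP-D3(BJ)/def2-SVP in the gas phase has come to 12.2 kcal/mol above the complex of the two partners; N3-C1 measures 2.51 Å (bond order 0.06), N2-C4 measures 2.57 Å (0.06).

Where on the path does the transition state lie? 43% of the stretch of the path in which the bonds change lies before the transition state.

How high does it stand? The calculation gives a 21.1 kcal/mol barrier at B3LYP-D3(BJ)/def2-SVP in the gas phase, in electronic energy, above the complex of the two partners. Beside it stands a 24.1 kcal/mol barrier at ωB97M-V/def2-TZVP//B3LYP-D3(BJ)/def2-SVP in the gas phase, in electronic energy, above the complex of the two partners.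

How far have the two forming bonds come at that transition state? At the transition state the two forming bonds stand, on average, at 35% of their change in bond order; under 40% counts as early and over 60% as late, so it is early; the per cent of the stretch measures something else, the place on the way.

Now turn to N3-C1 and N2-C4 again: once 74% of the stretch of the path in which the bonds change lies behind, the electronic energy at B3LYP-D3(BJ)/def2-SVP in the gas phase has come to 7.9 kcal/mol above the complex of the two partners; N3-C1 measures 1.90 Å (bond order 0.64), N2-C4 measures 1.69 Å (0.83).

At 74% of that stretch the path is not yet at its end: the energy there lies 29.7 kcal/mol above the minimum at the product end of the path. The step has a reaction energy of -21.8 kcal/mol at B3LYP-D3(BJ)/def2-SVP in the gas phase, in electronic energy, between the minima at the two ends of the path.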